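How far along its path does the saddle point of the step `c1cncc(-[c:8]2[cH:6][cH:3][c:12]([O:13][CH2:7][CH:4]=[CH2:9])[cH:1][cH:5]2)c1>>c1cncc([C:8]2=[CH:6][C@@H:3]([CH2:9][CH:4]=[CH2:7])[C:12](=[O:13])[CH:1]=[CH:5]2)c1` lie, and where does that place stand among the steps of its class?

The bond to be made is C3-C9, and the bond to be broken is O13-C7. As drawn, from left to right, this step is a Claisen-type [3,3]-sigmatropic rearrangement of an allyl vinyl or allyl aryl ether, sulfide or amine.

The reactant, `[CH2:9]=[CH:4][CH2:7][O:13][c:12]1[cH:3][cH:6][c:8](-c2cccnc2)[cH:5][cH:1]1`, is an allyl aryl ether. Its benzene ring runs C8, C6, C3, C12, C1, C5 and back to C8. The ether oxygen O13 stands on C12 and links that ring carbon to the allyl chain, whose atoms run C7, C4, C9: C7 is the methylene group on oxygen, C4 is the inner carbon with one hydrogen, and C9 is the terminal methylene group. The chain carries only hydrogens. C3 is a ring carbon next to C12 and carries one hydrogen; C1, on the other side of C12, also carries one, as do C6 and C5. C8, the ring atom opposite C12, carries a pyridine ring, joined through a carbon separated from the ring nitrogen by one further carbon. That pyridine ring stands unchanged in the product.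

The product, `[CH2:7]=[CH:4][CH2:9][C@@H:3]1[CH:6]=[C:8](c2cccnc2)[CH:5]=[CH:1][C:12]1=[O:13]`, is a cyclohexadienone that carries an allyl group on the ring carbon next to the ketone. C12-O13 rises to a double bond, and C3-C12 drops to a single bond. C3 now has four single bonds, to C12, C6, C9 and its hydrogen; it is a stereocentre, drawn with one configuration. The allyl chain now hangs from the ring through C9: C4-C9 drops to a single bond, C7-C4 rises to a double bond, and C7 becomes the terminal methylene group. Within the ring, C3-C6 drops to a single bond, C6-C8 rises to a double bond, and C5-C1 rises to a double bond. C8 keeps its pyridine ring and now stands in the double bond to C6. In all, one bond forms, one breaks, and seven change their order.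

At the saddle point, C3, C12, O13, C7, C4 and C9 form a six-membered ring of chair shape, and C3-C6, C6-C8 and C5-C1 lie outside that ring.

Counted from the minimum at the reactant end of the path, the energies are electronic, at B3LYP-D3(BJ)/def2-SVP in the gas phase; how far a bond has come is measured by the share made of its change in Wiberg bond order from end to end of the path. This step's barrier is 34.3 kcal/mol and its reaction energy +13.2 kcal/mol. The saddle point has C3-C9 at 2.21 Å (bond order 0.36) and O13-C7 at 2.16 Å (bond order 0.27). There the two forming and breaking bonds have come 55% of their way on the mean; in its class, 2,117 steps computed alike, the median is 44% and eight of ten lie between 37% and 54%: this step lies at the upper edge of that span, within a point of its end. These steps split at their median reaction energy, -16.3 kcal/mol: the more downhill half has its saddle points at a median of 41%, the other half at 46%: in this class the bonds have come less far at the saddle points of the more downhill steps; this step is of the less downhill half. Taken class by class, 87 classes computed alike: the classes' saddle points lie at a median of 27% in the third with the most downhill median reaction energies (-107.9 kcal/mol to -31.5 kcal/mol), 39% in the middle third, 51% in the third at the uphill end (-9.5 kcal/mol to +39.7 kcal/mol); this step's class, at -16.3 kcal/mol, belongs to the middle third; for related steps textbooks know this direction, the more downhill the earlier the saddle point, as the Hammond postulate. Within 10 points of the median of this step's class: there lie eight of ten or more of its steps, and so much a next step of the class has to allow for; less far the more downhill that next step is.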